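`C[C:8]#[N+:7][CH2-:6].C[C:5](CC#N)=[CH2:4]`

What changes in this ring-forming step when the cyanomethyl group on C5 gives way to a propanoyl group?

Let us begin with the drawing of the cyanomethyl member, and take it slowly: `C[C:8]#[N+:7][CH2-:6].C[C:5](CC#N)=[CH2:4]>>C[C:8]1=[N:7][CH2:6][CH2:4][C@@:5]1(C)CC#N`. The molecule `[CH2-:6][N+:7]#[C:8]C` carries a methyl group on C8 and has a methylene end at C6, with N7 between the two. The alkene `[CH2:4]=[C:5](C)CC#N` has a bare methylene end at C4, while C5 bears a methyl group and the cyanomethyl group. Two bonds form, C8-C5 and C6-C4. C6-C4 joins the two methylene ends, and C8-C5 joins the carbon with the methyl group to the substituted alkene carbon. The product `CC1=NCC[C@@]1(C)CC#N` is a five-membered ring.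

The group that varies therefore sits on C5, an atom that gains a bond. Everything else stays as it was, including the methyl group on C5. In the cyanomethyl member a saturated carbon stands between C5 and the cyano group. In the propanoyl member, `[CH2:4]=[C:5](C)C(=O)CC`, the carbonyl carbon stands directly on C5.

The forecaster reasoned that the barrier would depend on how well the filled orbital at C6 could push into the empty orbital of the alkene. The cyano group behind its saturated carbon was expected to do little to that empty orbital. The ketone carbonyl was expected to pull density out of the double bond and to put the largest coefficient of the empty orbital on C4. The forecaster concluded that the propanoyl member would have the lower barrier and put a figure on the gap.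

Here the level is ωB97M-V/def2-TZVP//B3LYP-D3(BJ)/def2-SVP in the gas phase, energies are told in electronic energy and a barrier is measured from the separated molecules, save where something else is named. On the direction of the effect, the blind forecast that the propanoyl member would have the lower barrier holds: the barrier in electronic energy above the separated molecules at ωB97M-V/def2-TZVP//B3LYP-D3(BJ)/def2-SVP in the gas phase for the propanoyl member, -0.2 kcal/mol, is lower than that for the cyanomethyl member, 5.5 kcal/mol. The blind forecast of 5.0 kcal/mol for the gap by which the propanoyl member would lie below the other, both barriers taken in electronic energy above the separated molecules at ωB97M-V/def2-TZVP//B3LYP-D3(BJ)/def2-SVP in the gas phase, came out 0.7 kcal/mol too small, which counts as a hit. As for what the swap on C5 does to the barrier, the barrier in electronic energy above the separated molecules at ωB97M-V/def2-TZVP//B3LYP-D3(BJ)/def2-SVP in the gas phase of the propanoyl member lies 5.7 kcal/mol below that of the cyanomethyl member.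

Turning to the transition states, by bond order is meant the Wiberg bond order in the IAO basis, at B3LYP-D3(BJ)/def2-SVP. The transition state is early in both members. The propanoyl transition state has the s-trans shape: the oxygen of the carbonyl group lies on the side of its bond to C5 away from the double bond C5-C4.

The bond to ask about next is C8-C5, on the atom that carries the varied group. The share of its change in bond order that C8-C5 has made at the transition state of the cyanomethyl member, 23%, is larger than that at the transition state of the propanoyl member, 14%. Now the other forming bond and the mean of the two: the two members are about the same in the mean share of their change in bond order that the two forming bonds have made and the share of its change in bond order that C6-C4 has made, all at the transition state. Within the cyanomethyl member alone, at the transition state of the cyanomethyl member, C6-C4 and C8-C5 are about equally far along. For the evenness of the two bonds, the synchronicity at the transition state of the propanoyl member, 0.69, is smaller than that at the transition state of the cyanomethyl member, 0.95.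

The step ends, in the propanoyl member, at `CCC(=O)[C@]1(C)CCN=C1C`, and the reaction energy in electronic energy between the separate, relaxed molecules of the two sides at ωB97M-V/def2-TZVP//B3LYP-D3(BJ)/def2-SVP in the gas phase for the propanoyl member, -75.8 kcal/mol, is higher than that for the cyanomethyl member, -77.3 kcal/mol. Finally, the barrier in electronic energy above the separated molecules at B3LYP-D3(BJ)/def2-SVP in the gas phase for the propanoyl member, -3.9 kcal/mol, is lower than that for the cyanomethyl member, 2.5 kcal/mol.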